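`C/[N+:1]([CH2-:2])=[CH:3]/C#N.CO[CH:6]=[CH2:8]`

Two bonds have to be made: C3-C8 forms and C2-C6 forms. Nothing is broken outright. C8-C6, drawn double in the alkene, drops to a single bond, and so does N1-C3, drawn double in the first partner.

The partners are `C/[N+:1]([CH2-:2])=[CH:3]/C#N` and `CO[CH:6]=[CH2:8]`. In the first, N1 bears a methyl group and a formal positive charge; on one side of it stands the methylene end C2 with the formal negative charge, on the other C3, which carries the cyano group. In the second, C6 carries the methoxy group and C8 is the unsubstituted methylene end. The three atoms C2, N1 and C3 join the two alkene carbons, so the drawn product `CO[C@H:6]1[CH2:2][N:1](C)[C@@H:3](C#N)[CH2:8]1` holds a ring of five atoms, with the methoxy group next to C2 and the cyano group next to C8. The shape of the transition state is exo.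

Several things are open. Does the ring close in one go, or is there a stop on the way? Where on the path does the transition state lie? How high is it? And how do the two new bonds stand at the top and beyond it?

To speak of bonds that are partly made, a measure is needed: bond orders are Wiberg bond orders in the IAO basis. A convention for the energies is needed as well: the level is B3LYP-D3(BJ)/def2-SVP in the gas phase and the energies are given in electronic energy, unless something else is named; a barrier is counted from the complex of the two partners.

Take the question of a stop on the way. According to the calculation, the path has a single stage. There is then a single saddle point to look for between the complex and the ring.

Where does that saddle point lie? Followed from the reactant end, the transition state comes at 40% of the stretch of the path in which the bonds change. Measured against the whole change, judged by how far the bond changes have come, the transition state is early.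

What do the two carbon-carbon contacts look like at that place? The things to look at are the distance from the cyano-bearing C3 to C8 and the distance from the methylene end C2 to the methoxy-bearing C6, each with its bond order. In the optimised path, at 40% of the stretch of the path in which the bonds change the electronic energy at B3LYP-D3(BJ)/def2-SVP in the gas phase is 10.9 kcal/mol above the complex of the two partners, with C3-C8 at 2.41 Å (bond order 0.29), C2-C6 at 2.21 Å (0.37).

How high is the climb, then? The path's own top gives a barrier in electronic energy above the complex of the two partners at B3LYP-D3(BJ)/def2-SVP in the gas phase that comes to 10.9 kcal/mol. An energy taken on the same geometry with the second functional gives a barrier in electronic energy above the complex of the two partners at ωB97M-V/def2-TZVP//B3LYP-D3(BJ)/def2-SVP in the gas phase that comes to 12.6 kcal/mol.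

When does each new bond reach the middle of its change? For the bond at the cyano end, C3-C8 is half changed at 55% of the stretch of the path in which the bonds change. For the bond at the methoxy end, C2-C6 is half changed at 48% of that stretch.

What remains is the far side of the top. The same two distances and bond orders are worth reading once more, along with the energy relative to the complex: at 74% of the stretch of the path in which the bonds change the electronic energy at B3LYP-D3(BJ)/def2-SVP in the gas phase is 6.0 kcal/mol below the complex of the two partners, with C3-C8 at 2.05 Å (bond order 0.70), C2-C6 at 1.82 Å (0.80).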